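`[H]/N=C1/C[C:7](=O)[N:1]1/[CH:9]=[N:6]/[H]`

Which bonds have to be made and broken among N6, C7, C9 and N1 in `[H]/N=C1/C[C:7](=O)[N:1]1/[CH:9]=[N:6]/[H]>>[H]/N=C1/C[C:7](=O)[NH:6][CH:9]=[N:1]1`? A carbon-nitrogen bond forms, a carbon-nitrogen bond breaks, a carbon-nitrogen single bond becomes a double bond and a carbon-nitrogen double bond becomes a single bond: this step and the other members of its class, steps that start from one molecule, taken from a public data set and computed anew, share this pattern of bonds. Membership goes by the changing bonds and by which of them share an atom, not by what else the molecule bears; the largest member has 9 non-hydrogen atoms.

What is the reactant? It is built on a four-membered ring of N1, C7, a methylene carbon and the carbon that carries an exocyclic imino group. C7 is a carbonyl carbon, bonded to its oxygen, to the methylene carbon and to N1. N1 holds three single bonds: to C7, to the imino-bearing ring carbon and to C9.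

What hangs from the ring? The side chain on N1 consists of C9 and N6. C9 carries one hydrogen and a double bond to N6, and N6 carries one hydrogen and ends the chain.

Which atoms change partners? N6-C7 forms, and the end of the side chain is joined to the carbonyl carbon. C7-N1 breaks, and the four-membered ring opens. C9-N1 rises to a double bond, and N6-C9 drops to a single bond. At the saddle point N1, C9, N6 and C7 form a ring of four atoms.

What is new in the product? Its ring has six atoms and takes in C9 and N6. N6 now bears C7, C9 and its hydrogen. C7 bears N6 in place of N1. C9 bears its hydrogen between N6 and N1. N1, with two neighbours, carries the double bond to C9 and a single bond to the imino-bearing ring carbon.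

Both barriers count from the minimum at the reactant end of the path, at B3LYP-D3(BJ)/def2-SVP, with geometries and harmonic frequencies of that level, as an ideal gas at 298.15 K and 1 atm; in this class one molecule passes through the saddle point. To reach a free energy of activation the electronic barrier is corrected for zero-point energy, for thermal enthalpy and, through minus the temperature times its change, for entropy. A correction of -1.0 kcal/mol leads from this step's barrier of 48.2 kcal/mol in electronic energy to 47.2 kcal/mol in free energy. -1.8 kcal/mol is the median correction over 76 of the class's steps, and -3.2 kcal/mol to -0.7 kcal/mol holds four in five of them; the step told here lies inside that range. The rule to carry over: electronic barrier less 1.8 kcal/mol gives the barrier in free energy, within 1.4 kcal/mol for at least four in five counted steps. Applied here the rule yields 46.4 kcal/mol, the calculation 47.2 kcal/mol; that leaves 0.8 kcal/mol, which is inside the margin.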